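Which groups sit at the reacting atoms? In the ketene `O=[C:5]=[CH:9]F`, C5 is the central carbon and carries the oxygen, while C9 at the end carries fluorine and one hydrogen. In the aldehyde `CC(C)(C)OC[CH:7]=[O:1]`, C7 carries O1 as its carbonyl oxygen and a methylene group, and that methylene leads through an ether oxygen to a tert-butyl group.

What has to change? Two bonds form, C9-C7 and C5-O1. C9-C5 drops to a single bond, and so does C7-O1. The product `CC(C)(C)OC[C@@H]1OC(=O)[C@@H]1F` has a four-membered ring that holds an ester group.

How high should the barrier be? The forecaster reasoned that nothing would catalyse this step and that neutral reactants would bring only partial charge separation. It thought that the transition state would have to pay for twisting the aldehyde and bending the ketene. The fluorine on C9 should withdraw electron density from the ketene, and that should make C5 more electrophilic and lower the barrier somewhat. The ether group should barely touch the reactivity of the aldehyde. The forecaster expected a barrier typical of an uncatalysed cycloaddition of a ketene to a carbonyl.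

How much energy should the step release? The forecaster reasoned that two pi bonds would give way to two sigma bonds at a strong gain. It reasoned that closing the small ring and giving up the cumulated ketene would cost energy against that gain, but it was mistaken about the ketene, whose conversion to an ester releases energy. It thought that fluorine on a saturated carbon next to a carbonyl would be a stabilising placement. It concluded that the product would lie below the separated molecules by the gain minus that cost.

What does the calculation say? Unless something else is named, an energy here is an electronic energy at ωB97M-V/def2-TZVP on geometries from B3LYP-D3(BJ)/def2-SVP in the gas phase, and a barrier is counted from the separated molecules. The calculation gives the step a barrier in electronic energy above the separated molecules at ωB97M-V/def2-TZVP//B3LYP-D3(BJ)/def2-SVP in the gas phase that comes to 10.9 kcal/mol. The blind forecast of 32.0 kcal/mol for the barrier in electronic energy above the separated molecules at ωB97M-V/def2-TZVP//B3LYP-D3(BJ)/def2-SVP in the gas phase was 21.1 kcal/mol too high.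

For the product side, the computed result is a reaction energy in electronic energy between the separate, relaxed molecules of the two sides at ωB97M-V/def2-TZVP//B3LYP-D3(BJ)/def2-SVP in the gas phase that comes to -46.8 kcal/mol. The blind forecast of -23.0 kcal/mol for the reaction energy in electronic energy between the separate, relaxed molecules of the two sides at ωB97M-V/def2-TZVP//B3LYP-D3(BJ)/def2-SVP in the gas phase was 23.8 kcal/mol too high.

How much does the barrier depend on the level of theory? With the saddle point and the minima on both sides kept as optimised at B3LYP-D3(BJ)/def2-SVP, the barrier in electronic energy above the separated molecules in the gas phase comes to 6.6 kcal/mol at B3LYP-D3(BJ)/def2-SVP, 5.4 kcal/mol at B3LYP-D3(BJ)/6-31G(d), 7.3 kcal/mol at PBE0-D3(BJ)/def2-TZVP, 13.4 kcal/mol at ωB97X-D/def2-TZVP and 10.9 kcal/mol at ωB97M-V/def2-TZVP. Beginning with the level that keeps the functional of the geometries, set against B3LYP-D3(BJ)/def2-SVP, B3LYP-D3(BJ)/6-31G(d)//B3LYP-D3(BJ)/def2-SVP lowers the barrier, counted from the separated molecules, by 1.3 kcal/mol, both in electronic energy in the gas phase. Next in the row, set against B3LYP-D3(BJ)/def2-SVP, PBE0-D3(BJ)/def2-TZVP//B3LYP-D3(BJ)/def2-SVP moves the barrier, counted from the separated molecules, by 0.7 kcal/mol, which counts as about the same, both in electronic energy in the gas phase. Last in the row, set against B3LYP-D3(BJ)/def2-SVP, ωB97X-D/def2-TZVP//B3LYP-D3(BJ)/def2-SVP raises the barrier, counted from the separated molecules, by 6.7 kcal/mol, both in electronic energy in the gas phase.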